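Read as drawn, the reacting atoms of `C/[N:9]=[C:1](\C(F)(F)F)[O:4][c:8]1ccc(Cl)cc1>>C[N:9]([C:1](C(F)(F)F)=[O:4])[c:8]1ccc(Cl)cc1` carry three groups that stay in place throughout: a trifluoromethyl group on C1, a methyl group on N9, and, around C8, the rest of a chlorinated benzene ring. As drawn, from left to right, this step is a Chapman rearrangement.

The reactant is an aryl imidate. C1 has three neighbours: the trifluoromethyl carbon, O4 and, through a double bond, N9. N9 has two neighbours, C1 and the methyl carbon. O4 is a bridging oxygen, held by single bonds to C1 and to C8. The benzene ring is a six-membered carbon ring, and its chlorine atom stands para to the ring carbon that bears oxygen.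

O4 and N9 are both attached to C1, so the aryl group passes between two atoms on the same carbon. The bonds that change all lie among C1, O4, N9 and C8. C8 is the atom that changes partner: C8-O4 breaks and C8-N9 forms. The other two bonds remain between the same atoms: O4-C1 rises to a double bond and C1-N9 drops to a single bond. The bonds of the methyl group and the trifluoromethyl group, and the carbon-chlorine bond, stand outside these changes.

The product `C[N:9]([C:1](=[O:4])C(F)(F)F)[c:8]1ccc(Cl)cc1` is an isomer of the reactant and a tertiary amide: N9 now bears the aryl ring through C8, along with the methyl group and C1, and C1 bears the carbonyl oxygen O4 and the trifluoromethyl group.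

Geometries from B3LYP-D3(BJ)/def2-SVP; on them electronic energies in the gas phase, barriers from the reactant at its lowest located minimum. 43.9 kcal/mol at B3LYP-D3(BJ)/def2-SVP, 43.8 kcal/mol at ωB97M-V/def2-TZVP: this step's barrier moves by -0.1 kcal/mol between the two. The class's own record, 102 steps computed alike: a median move of +0.3 kcal/mol, eight of ten from -0.8 kcal/mol to +1.2 kcal/mol: this step lies inside that span. A small median move, +0.3 kcal/mol: on a next step of this class computed alike allow for 1.1 kcal/mol around the barrier at B3LYP-D3(BJ)/def2-SVP with the median added: so near the sum came to the barrier at ωB97M-V/def2-TZVP in eight of ten or more of these steps. For this step too the sum came within the allowance: 44.2 kcal/mol, 0.4 kcal/mol from its barrier at ωB97M-V/def2-TZVP.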